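Which groups sit on the reacting atoms? In `C[C:1]#[N+:6][O-:9]` the carbon C1 carries a methyl group, and a chain runs from C1 through N6 to O9, which stands at its end. In `COC(=O)[C:7](Br)=[CH2:8]` the double bond joins C7 to C8. C7 bears a bromine atom and the ester group; it is the substituted carbon. C8 is a bare methylene end.

Which bonds must change? Two bonds form on each path, and the two ends of the chain close onto the two alkene carbons. The question is which end meets which carbon.

On the substituted carbon at carbon path, C1-C7 forms and O9-C8 forms: `C[C:1]#[N+:6][O-:9].COC(=O)[C:7](Br)=[CH2:8]>>COC(=O)[C@:7]1(Br)[C:1](C)=[N:6][O:9][CH2:8]1`. The product `COC(=O)[C@@:7]1(Br)[CH2:8][O:9][N:6]=[C:1]1C` has C7 in the ring beside C1, the carbon with the methyl group.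

On the substituted carbon at oxygen path, C1-C8 forms and O9-C7 forms: `C[C:1]#[N+:6][O-:9].COC(=O)[C:7](Br)=[CH2:8]>>COC(=O)[C@@:7]1(Br)[O:9][N:6]=[C:1](C)[CH2:8]1`. The product `COC(=O)[C@:7]1(Br)[CH2:8][C:1](C)=[N:6][O:9]1` has C7 bonded to O9, with C8 between C7 and C1.

On both paths C7-C8 drops to a single bond, and the drawn triple bond between C1 and N6 becomes a drawn double bond. Each product holds a five-membered ring.

What would one expect from the structures? The forecaster reasoned that the ester group would pull electron density from the alkene and make C8 the electrophilic site. It argued that this pull should lean only slightly toward joining O9 to C8. The forecaster reasoned that the methyl-bearing C1 would meet too many groups at C7. The forecaster expected that the small O9 would reach C7 through a longer forming bond, and that C1 would add at the open C8. The forecaster expected that the substituted carbon at oxygen path would have the lower barrier.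

Barriers are counted from the separated molecules; unless something else is named they are given in electronic energy, in the gas phase, at ωB97M-V/def2-TZVP//B3LYP-D3(BJ)/def2-SVP. The blind forecast that the substituted carbon at oxygen path would have the lower barrier does not hold: the barrier in electronic energy above the separated molecules at ωB97M-V/def2-TZVP//B3LYP-D3(BJ)/def2-SVP in the gas phase on the substituted carbon at carbon path, 11.1 kcal/mol, and that on the substituted carbon at oxygen path, 11.1 kcal/mol, are about the same.

The next question is the shape of each transition state. By bond order is meant the Wiberg bond order in the IAO basis, at B3LYP-D3(BJ)/def2-SVP. The transition state is early in both paths.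

Start with the path that joins C1 to C7. C1-C7 has covered 27% of the way to its product bond order at the transition state of the substituted carbon at carbon path, and O9-C8 has covered 33% of the way to its product bond order.

Now the path that joins C1 to C8. C1-C8 has covered 34% of the way to its product bond order at the transition state of the substituted carbon at oxygen path, and O9-C7 has covered 16% of the way to its product bond order.

How do the two barriers stand side by side? In the calculation, the barrier in electronic energy above the separated molecules at ωB97M-V/def2-TZVP//B3LYP-D3(BJ)/def2-SVP in the gas phase of the substituted carbon at oxygen path and that of the substituted carbon at carbon path lie 0.0 kcal/mol apart, which counts as about the same. The substituted carbon at carbon path and the substituted carbon at oxygen path lie too close to name a winner.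

What tells the two transition states apart? The extent of bond making comes up next. The mean share of their change in bond order that the two forming bonds have made at the transition state of the substituted carbon at carbon path, 30%, and that at the transition state of the substituted carbon at oxygen path, 25%, are about the same.

The balance between the two forming bonds is a separate question. The synchronicity at the transition state of the substituted carbon at carbon path, 0.89, is larger than that at the transition state of the substituted carbon at oxygen path, 0.64. Within the path that joins C1 to C8, the calculation has the same picture bond by bond: at the transition state of the substituted carbon at oxygen path, O9-C7 is less advanced than C1-C8.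

And the two products, with their different ring arrangements? The reaction energy in electronic energy between the separate, relaxed molecules of the two sides at ωB97M-V/def2-TZVP//B3LYP-D3(BJ)/def2-SVP in the gas phase on the substituted carbon at carbon path, -46.7 kcal/mol, is higher than that on the substituted carbon at oxygen path, -50.1 kcal/mol.

For the same two saddle points, the barrier in electronic energy above the separated molecules at B3LYP-D3(BJ)/def2-SVP in the gas phase on the substituted carbon at oxygen path, 6.0 kcal/mol, is lower than that on the substituted carbon at carbon path, 7.1 kcal/mol.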